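Bonds to account for in `C[C:2]1=[C:9](c2ccccc2Cl)[C@H:7]2CC[C@@H:3]1[C:4]2=[O:1]>>C[C:2]1=[CH:3]CC[CH:7]=[C:9]1c1ccccc1Cl.[C-:4]#[O+:1]`: C7-C4 and C3-C4 break, none forms, and C4 departs with O1 as carbon monoxide. The reactant is a ketone, and its carbonyl carbon C4 has exactly two carbon neighbours, C3 and C7, with a double bond to O1 as its third link. Both neighbours are ring carbons carrying one hydrogen each. The ring holding the carbon-carbon double bond and the two methylene carbons has six members. Going round it from C3, the path passes C2 and C9, reaches C7, and returns to C3 through the methylene pair. C2 and C9 are the two ends of the double bond, which puts them right beside the reacting carbons: C2 is attached to C3, and C9 is attached to C7. C2 carries a methyl group. C9 carries an ortho-chlorophenyl group, with the chlorine on the aryl carbon next to the point of attachment. On the product side, the new piece is a diene: C2-C3 rises to a double bond, C7-C9 rises to a double bond, and C9-C2 drops to a single bond. C3 and C7 each keep their hydrogen, now as alkene carbons. The departing carbon monoxide is drawn with a triple bond between C4 and O1.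

As drawn, this reaction is a cheletropic loss of carbon monoxide from a cyclic ketone to a diene; a card (the numbers of one class's reactions, counted together) of that class is counted over 53 such reactions that we have computed ourselves; all of them start from a norborn-2-en-7-one with hydrogen or a methoxy, methoxycarbonyl, methyl, phenyl or trifluoromethyl group on a double-bond carbon of the ring; in all they have 14 to 20 non-hydrogen atoms. Among the card's reactions the group on the other double-bond carbon changes. A barrier counts from the minimum at the reactant end of the path; all energies are electronic, at ωB97M-V/def2-TZVP//B3LYP-D3(BJ)/def2-SVP in the gas phase. The barriers on the card centre on a median of 37.9 kcal/mol and, for eight of ten, stay between 36.0 kcal/mol and 39.9 kcal/mol. For a member left out, the estimate by the others' median lies 1.2 kcal/mol from its calculated barrier on the mean; it comes within two kcal/mol for 81% of the members. For this reaction, left out of the count, the card says 37.9 kcal/mol. The calculation on this reaction itself puts the barrier at 39.3 kcal/mol. The range of eight in ten of the card's barriers has this one inside it. The estimate came out 1.4 kcal/mol too low, a miss about as large as the card's mean error of 1.2 kcal/mol. The card tells the two breaking bonds by their length: in each of its reactions the shorter one and the longer one; at the saddle point, the shorter breaking bond (C7-C4 here): between 2.03 Å and 2.10 Å in eight of ten of the card's reactions, 2.07 Å by the card's estimate, 2.05 Å in the calculation; the longer breaking bond (C3-C4 here): between 2.11 Å and 2.23 Å in eight of ten of the card's reactions, 2.14 Å by the card's estimate, 2.14 Å in the calculation.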